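In `CC(=O)/[CH:8]=[N+:2](/C)[O-:6].O=C[CH:1]=[CH2:3]>>CC(=O)[C@H:8]1[N:2](C)[O:6][CH2:3][C@@H:1]1C=O`, an acetyl group sits on the reacting carbon C8 and a formyl group sits on the reacting carbon C1. As drawn, from left to right, this step is a 1,3-dipolar cycloaddition of a nitrone to an alkene. In the nitrone, C8 carries one hydrogen beside its acetyl group and is double-bonded to N2. N2 bears a methyl group and a formal positive charge, and O6, singly bonded to N2, bears a formal negative charge. In the alkene, C1 carries one hydrogen beside its formyl group and is double-bonded to C3, a methylene end. Two bonds form: C8-C1 forms between the two carbon ends, and O6-C3 forms between the oxygen and the methylene end. C8-N2 drops to a single bond, and C1-C3 drops to a single bond. The product contains a new five-membered ring, in which N2 and O6 are uncharged, and C8 and C1 are stereocentres bearing the acetyl and formyl groups. The transition state of this step is endo. B3LYP-D3(BJ)/def2-SVP, gas phase, for energies, geometries and harmonic frequencies alike; in this class two molecules meet at the saddle point, and both barriers count from the separated molecules. The energy that vibrations keep at absolute zero, the zero-point energy, differs between starting point and saddle point: that difference is added to the electronic barrier. In electronic energy the barrier is 2.9 kcal/mol, with zero-point energy 4.6 kcal/mol: this step's correction comes to +1.7 kcal/mol. The class is counted over 319 steps: their median correction is +1.6 kcal/mol, and four in five of them fall between +1.2 kcal/mol and +1.9 kcal/mol; the step told here lies inside that range. On a further step of the class add 1.6 kcal/mol to the electronic barrier and keep a margin of 0.4 kcal/mol: that held in at least four of five counted steps. On this step the rule predicts 4.5 kcal/mol, the calculation finds 4.6 kcal/mol, 0.1 kcal/mol away, inside the margin.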